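`C[N+:6](C)([O-:1])[CH2:8]/[CH:2]=[CH:9]/c1ccco1`

Make C9-O1, break C8-N6: that is the job in `C[N+:6](C)([O-:1])[CH2:8]/[CH:2]=[CH:9]/c1ccco1>>C[N:6](C)[O:1][C@@H:9](c1ccco1)[CH:2]=[CH2:8]`. The step drawn here, read from left to right, is a [2,3]-Meisenheimer rearrangement of an allylic amine oxide.

Left side, `C[N+:6](C)([O-:1])[CH2:8]/[CH:2]=[CH:9]/c1ccco1`, is the amine oxide. N6 carries the formal plus charge, and O1, bonded to N6 alone, carries the formal minus charge. N6 also bears two methyl groups and the methylene carbon C8. C8 is bonded to C2, and C2 shares a double bond with C9, drawn trans. C9 bears one hydrogen and a furan ring, joined at the ring carbon next to the ring oxygen. That furan is a five-membered ring with one oxygen in it.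

Right side, `[CH2:8]=[CH:2][C@@H:9]([O:1][N:6](C)C)c1ccco1`, is a neutral hydroxylamine whose oxygen carries the carbon chain, with no formal charges anywhere. O1 bridges N6 and C9. C2-C8 rises to a double bond, and C9-C2 drops to a single bond. C8 is now a terminal methylene with two hydrogens. Reading along the three-carbon chain C8, C2, C9: on the left N6 stands on C8, on the right O1 stands on C9. The left side has no stereocentre, just the trans double bond; the right side has one, at C9, which bears O1, C2, the furan ring and one hydrogen, drawn with a defined configuration.

The energies are electronic, in the gas phase; the geometries come from B3LYP-D3(BJ)/def2-SVP and stay the same at both levels; by reaction energy is meant the difference between the reactant and the product, each at its lowest located minimum. For this step the calculation gives a reaction energy of -9.2 kcal/mol at B3LYP-D3(BJ)/def2-SVP and of -5.1 kcal/mol at B3LYP-D3(BJ)/def2-TZVP; that is a shift of +4.1 kcal/mol. Among the 91 steps counted for this class, the shift has its median at +3.5 kcal/mol; +2.6 kcal/mol to +4.5 kcal/mol holds eight of ten; this step, one of those counted, lies inside that span. As to a further step of the class, the estimate of the reaction energy at B3LYP-D3(BJ)/def2-TZVP is the value at B3LYP-D3(BJ)/def2-SVP plus 3.5 kcal/mol; 1.0 kcal/mol is the margin (how far that span reaches from its median); such a margin covers the move from one level to the other and says nothing of the error left at the second. Applied to this step, the rule turns -9.2 kcal/mol into -5.7 kcal/mol (plus 3.5 kcal/mol); the value computed at B3LYP-D3(BJ)/def2-TZVP is -5.1 kcal/mol; the two values lie 0.6 kcal/mol apart, inside the margin; taken over unchanged, the value at B3LYP-D3(BJ)/def2-SVP would lie 4.1 kcal/mol from the one at B3LYP-D3(BJ)/def2-TZVP.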